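The groups on and next to the reacting atoms can be read straight from the drawing: `C[S@:9]([CH2:6][C:2](Cl)=[CH2:3])=[N:1]C(=O)c1ccccc1>>C[S:9][N:1](C(=O)c1ccccc1)[CH2:3][C:2](Cl)=[CH2:6]`.

The step drawn here, read from left to right, is a [2,3] rearrangement of an allyl sulfilimine to an N-allyl sulfenamide.

In the reactant, S9 carries a methyl group, the methylene carbon C6 and, through a double bond, N1. The drawing also fixes the configuration at S9. N1 has one other neighbour, the carbonyl carbon of a benzoyl group. C6 is attached to C2, and C2 carries a chlorine atom and a double bond to the terminal methylene carbon C3. The atoms N1, S9, C6, C2 and C3 form an open chain in that order, with nitrogen at one end and the terminal alkene carbon at the other.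

The C6-S9 bond breaks, and sulfur parts from the carbon chain. The C3-N1 bond forms, joining the two ends of that chain of atoms. Within the three carbons the double bond changes place: C3-C2 drops to a single bond and C2-C6 rises to a double bond, with C6 as the new terminal methylene carbon. The link between sulfur and nitrogen is drawn double on the left and single on the right, and the product carries no configuration at sulfur. In the product, `[CH2:6]=[C:2](Cl)[CH2:3][N:1]([S:9]C)C(=O)c1ccccc1`, nitrogen bears the benzoyl group, the sulfur atom and the new methylene carbon C3, while sulfur bears the methyl group and nitrogen.

On geometries from B3LYP-D3(BJ)/def2-SVP throughout: electronic energies in the gas phase, with barriers from the reactant at its lowest located minimum. From B3LYP-D3(BJ)/def2-SVP to ωB97M-V/def2-TZVP this step's barrier goes from 17.8 kcal/mol to 27.6 kcal/mol: by +9.8 kcal/mol. Computed alike, 70 steps of its class show a median move of +10.6 kcal/mol; between +9.0 kcal/mol and +12.0 kcal/mol fall eight of ten moves: this step lies inside that span. What carries over to a next step computed alike is the barrier at B3LYP-D3(BJ)/def2-SVP plus the class's median, with an allowance of 1.6 kcal/mol, as an estimate of the barrier at ωB97M-V/def2-TZVP: in the class itself that held for eight of ten or more of the steps. Taken as it is, this step's barrier at B3LYP-D3(BJ)/def2-SVP misses the one at ωB97M-V/def2-TZVP by 9.8 kcal/mol; with the median added it reads 28.4 kcal/mol and misses by 0.8 kcal/mol: within the allowance. The 70 steps counted do not include this step.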